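In `CC[C@:5](CC(=O)C(F)(F)F)([CH2:8]C)[Se@:1](C)=[O:7]>>CC/[C:5](CC(=O)C(F)(F)F)=[CH:8]\C.C[Se:1][OH:7]`, H8-O7 forms, and H8-C8 and C5-Se1 break.

As drawn, from left to right, this step is a selenoxide syn elimination.

What is the reactant? The reactant is `CCC(CC)(CC(=O)C(F)(F)F)[Se@](C)=O`. Its selenium atom, Se1, carries three partners as drawn: a methyl group, O7 by a double bond, and C5. No atom in it is drawn with a formal charge.

What sits at the carbon atoms of the step? C5 carries four partners: Se1, C8, an ethyl group, and a methylene group that leads on to a ketone carbonyl bearing a trifluoromethyl group. C8 is the methylene carbon of a second ethyl group on C5, and it carries a methyl group, a further hydrogen and H8.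

Where does the hydrogen end up? H8 passes from C8 to O7, the oxygen on Se1.

What is formed at the carbon atoms? One product is `C/[CH:8]=[C:5](\CC)CC(=O)C(F)(F)F`. C8-C5 rises to a double bond. In this alkene, C5 carries the ethyl group and the methylene group with its ketone, and C8 carries the methyl group and one hydrogen.

What is formed at selenium? The other product is `C[Se:1][OH:7]`. Se1 there has two partners, a methyl group and O7, joined by single bonds, and O7 carries the former H8.

The zero of every barrier is the reactant at its lowest located minimum; all barriers rest on electronic energies from B3LYP-D3(BJ)/def2-SVP; the structures are the gas-phase ones throughout, and a solvent model is laid on them in single-point calculations. For this step the calculation gives a barrier of 17.9 kcal/mol in the gas phase and of 19.3 kcal/mol in a conductor-like polarizable continuum model of toluene, a shift of +1.4 kcal/mol with the change of medium. Looking at all 134 counted steps of this class, the median shift of the barrier is +1.1 kcal/mol; eight of ten lie between +0.4 kcal/mol and +1.5 kcal/mol; this step belongs to those counted and lies within that span. Where a further step of this class comes in, the barrier in the gas phase plus 1.1 kcal/mol serves as the estimate of the one in the conductor-like model of toluene; the margin on that is 0.7 kcal/mol, the farthest that the span runs from its median; what the margin covers is the shift's spread among the counted steps, not a model's error; the margin of this class is larger than half of its median shift (0.7 kcal/mol against 1.1 kcal/mol): in eight of ten counted steps the barrier shifts the same way, by +0.4 kcal/mol at one end and +1.5 kcal/mol at the other. Worked through for this step, 17.9 kcal/mol plus 1.1 kcal/mol equals 19.0 kcal/mol; computed in the conductor-like model of toluene, the barrier is 19.3 kcal/mol, so that 0.3 kcal/mol lies between the two, inside the margin; the barrier in the gas phase, left as it is, lies 1.4 kcal/mol from the value computed in the conductor-like model of toluene. On the same geometries the more reliable ωB97M-V/def2-TZVP gives this step a gas-phase barrier of 26.2 kcal/mol.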